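`C[O:6][C:9][CH2:7]C1OCCO1`

A methoxy group, attached through O6, and a methylene carbon, C7, that carries a dioxolane ring flank the divalent carbon C9 in the reactant of this step: `C[O:6][C:9][CH2:7]C1OCCO1>>C[O:6]/[CH:9]=[CH:7]\C1OCCO1`. As drawn, from left to right, this step is a 1,2-shift of hydrogen in a singlet carbene. C9 has two substituents, O6 and C7, and bears no hydrogen of its own. O6 links C9 to a methyl group. C7 is a saturated carbon with four single bonds: to C9, to H7, to a second hydrogen that carries no label, and to a carbon of the ring. That ring carbon stands between the two ring oxygens as an acetal carbon, and two methylene carbons complete the five-membered ring. Reactant and product are isomers, and neither carries a formal charge. The ring atoms and the methyl group bear no labels, and none of their bonds appears among the changes. The reacting atoms are C9, C7 and H7, with O6 attached to C9 as the neighbouring heteroatom. H7 is bonded to C7 in the reactant and to C9 in the product: H7-C9 forms and H7-C7 breaks. These are the one bond made and the one bond lost. C7-C9, a single bond in the reactant, rises to a double bond. O6-C9 is drawn single on both sides. The product is an enol ether: C9 now bears the former H7, O6 and the double bond to C7, and C7 bears the unnamed hydrogen and the dioxolane ring. The double bond is drawn Z, with O6 and the ring on the same side. Both barriers count from the reactant at its lowest located minimum, at B3LYP-D3(BJ)/def2-SVP in the gas phase, with geometries and harmonic frequencies of that level; in this class one molecule passes through the saddle point. Vibrations keep half a quantum each even at absolute zero: the zero-point energy; its change on the way to the saddle point goes into the barrier. This reaction's barrier: 26.6 kcal/mol in electronic energy, 24.1 kcal/mol with zero-point energy; the correction is -2.5 kcal/mol. In the 117 reactions counted for this class the median correction is -2.0 kcal/mol, four in five from -2.6 kcal/mol to -1.6 kcal/mol. For a further reaction of the class: its electronic barrier less 2.0 kcal/mol, margin 0.6 kcal/mol: enough in at least four of five counted reactions. 26.6 kcal/mol less 2.0 kcal/mol leaves 24.6 kcal/mol; computed: 24.1 kcal/mol; the gap, 0.5 kcal/mol, lies inside the margin.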